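Both paths start from the same two molecules, the three-atom chain `[CH:5]#[N+:4][NH-:9]` and the alkyne `COc1cccc([C:1]#[C:7]C)c1`. In the chain, C5 carries one hydrogen and a triple bond to N4; N4 bears the formal positive charge, and N9, with its hydrogen, bears the formal negative charge. In the alkyne, C1 carries the aryl ring with its methoxy group and C7 carries the methyl group. The two ends of the chain, C5 and N9, each need a partner among the two carbons of the triple bond C1-C7. On both paths the reacting atoms form a ring of five atoms at the transition state. Each product is a neutral five-membered ring with N4 and N9 as neighbours.

Which end meets which carbon? That is the fork. Path 2 is drawn `[CH:5]#[N+:4][NH-:9].COc1cccc([C:1]#[C:7]C)c1>>COc1cccc(-[c:1]2[cH:5][n:4][nH:9][c:7]2C)c1`. Here C5-C1 and N9-C7 form, and the ring ends up with the methyl group on the carbon next to N9 and the aryl ring on the carbon next to C5. Path 1 is drawn `[CH:5]#[N+:4][NH-:9].COc1cccc([C:1]#[C:7]C)c1>>COc1cccc(-[c:1]2[nH:9][n:4][cH:5][c:7]2C)c1`. Here C5-C7 and N9-C1 form, and the two groups trade places: the aryl ring stands on the carbon next to N9, the methyl group on the carbon next to C5. How do the two new bonds of each path share the work on the way to the transition state? How high is each barrier? Can the two barriers be told apart?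

The new bonds come up for measure now, and by bond order is meant the Wiberg bond order in the IAO basis, by charge the IAO charge, at B3LYP-D3(BJ)/def2-SVP. Take path 2 up to its saddle point: has one of its two new bonds come further than the other? C5-C1 and N9-C7 are about equally far along at the transition state of path 2. The same question goes to path 1, with the partners swapped. At the transition state of path 1, C5-C7 and N9-C1 are about equally far along.

Where on the way from the starting pair to the ring does the saddle point stand? The transition state is early in both paths.

How high are the two saddle points? Unless something else is named, barriers are counted from the separated molecules and given in electronic energy, in the gas phase, at ωB97M-V/def2-TZVP//B3LYP-D3(BJ)/def2-SVP. Set side by side, the barrier in electronic energy above the separated molecules at ωB97M-V/def2-TZVP//B3LYP-D3(BJ)/def2-SVP in the gas phase on path 1, 11.1 kcal/mol, and that on path 2, 11.0 kcal/mol, are about the same.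

Can the two be told apart? Written as a gap, the barrier in electronic energy above the separated molecules at ωB97M-V/def2-TZVP//B3LYP-D3(BJ)/def2-SVP in the gas phase of path 2 and that of path 1 lie 0.1 kcal/mol apart, which counts as about the same. For the verdict, path 2 and path 1 lie too close to name a winner.

What do the two saddle points look like beside each other? The two paths are about the same in the mean share of their change in bond order that the two forming bonds have made, the charge on C5, the charge on N9 and the synchronicity, all at the transition state.

That leaves the two carbons of the alkyne, which meet opposite ends of the chain on the two paths. What do they carry at each saddle point? Path 1 has C1 with a charge of -0.06 e at the transition state of path 1 and C7 with a charge of -0.05 e. Path 2 has C1 with a charge of -0.09 e at the transition state of path 2 and C7 with a charge of -0.01 e.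

And the two rings at the end of the paths? They hold the same atoms and the same two groups, and they differ in which ring carbon stands next to N9. For the two products, the reaction energy in electronic energy between the separate, relaxed molecules of the two sides at ωB97M-V/def2-TZVP//B3LYP-D3(BJ)/def2-SVP in the gas phase on path 1, -108.3 kcal/mol, and that on path 2, -109.1 kcal/mol, are about the same.

One more question remains: what do the two barriers come to at the level that gave the geometries? The barrier in electronic energy above the separated molecules at B3LYP-D3(BJ)/def2-SVP in the gas phase on path 1, 8.0 kcal/mol, and that on path 2, 8.5 kcal/mol, are about the same.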